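`CO[C:9](=[CH2:3])/[CH:7]=[C:8](/[Si](C)(C)C)[CH3:1]`

Study notes on one saddle point and the many barriers it can be given. Start with the groups. C9 carries the methoxy group and is double-bonded to C3, a methylene end. C8 carries the trimethylsilyl group and the methyl carbon C1, and H1 is one of the hydrogens on C1. Between C9 and C8 stands C7, with one hydrogen of its own. The methoxy group therefore sits right next to the carbon that receives H1, and the trimethylsilyl group right next to the carbon that gives it up. The step as drawn is `CO[C:9](=[CH2:3])/[CH:7]=[C:8](/[Si](C)(C)C)[CH3:1]>>CO/[C:9]([CH3:3])=[CH:7]/[C:8]([Si](C)(C)C)=[CH2:1]`.

The step drawn here, read from left to right, is a [1,5]-sigmatropic hydrogen shift.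

Reading across the arrow, the H1-C1 bond breaks and the H1-C3 bond forms in the same step. C1-C8 rises to a double bond and C9-C3 drops to a single bond. C7-C9 rises to a double bond and C8-C7 drops to a single bond. On the right, C3 is a methyl carbon and C1 is a methylene end, and both groups stay on their carbons.

What is open? How high does the saddle point stand? Which number deserves the name "the barrier" when each kind of energy gives its own value? And where does the count begin?

First the convention for these notes: here the level is ωB97M-V/def2-TZVP//B3LYP-D3(BJ)/def2-SVP in the gas phase, energies are told in electronic energy and a barrier is measured from the reactant at its lowest located minimum, save where something else is named. The bare starting entry is a barrier of 38.4 kcal/mol at ωB97M-V/def2-TZVP//B3LYP-D3(BJ)/def2-SVP in the gas phase, in electronic energy, above the reactant at its lowest located minimum. The next rung up the ladder of energies is a barrier of 35.6 kcal/mol at ωB97M-V/def2-TZVP//B3LYP-D3(BJ)/def2-SVP in the gas phase, in electronic energy with zero-point energy, above the reactant at its lowest located minimum.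

The enthalpy of activation is the heat content of the transition state minus that of the reactant, both taken at the same temperature and pressure. For this step the calculation has a barrier of 34.9 kcal/mol at ωB97M-V/def2-TZVP//B3LYP-D3(BJ)/def2-SVP in the gas phase, in enthalpy, above the reactant at its lowest located minimum.

Moving on to free energy, the entry is a barrier of 36.4 kcal/mol at ωB97M-V/def2-TZVP//B3LYP-D3(BJ)/def2-SVP in the gas phase, in free energy (harmonic, 1 atm), above the reactant at its lowest located minimum. Swap the treatment of the low modes and there stands a barrier of 36.3 kcal/mol at ωB97M-V/def2-TZVP//B3LYP-D3(BJ)/def2-SVP in the gas phase, in free energy (low modes after Grimme, 1 atm), above the reactant at its lowest located minimum. Then comes the standard state, where the harmonic treatment carries a barrier of 36.4 kcal/mol at ωB97M-V/def2-TZVP//B3LYP-D3(BJ)/def2-SVP in the gas phase, in free energy (harmonic, 1 M), above the reactant at its lowest located minimum. The Grimme treatment carries a barrier of 36.3 kcal/mol at ωB97M-V/def2-TZVP//B3LYP-D3(BJ)/def2-SVP in the gas phase, in free energy (low modes after Grimme, 1 M), above the reactant at its lowest located minimum.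

From where is all this counted? One molecule reacts here, with no partner to separate from. For a second starting point, the calculation reports a barrier of 35.0 kcal/mol at ωB97M-V/def2-TZVP//B3LYP-D3(BJ)/def2-SVP in the gas phase, in electronic energy, above the minimum at the reactant end of the path.

Last, where the step leads. The step shows a -4.0 kcal/mol reaction energy at ωB97M-V/def2-TZVP//B3LYP-D3(BJ)/def2-SVP in the gas phase, in electronic energy, between the minima at the two ends of the path. The calculation also finds a -4.4 kcal/mol reaction energy at B3LYP-D3(BJ)/def2-SVP in the gas phase, in electronic energy, between the minima at the two ends of the path.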